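What happens, bond by bond, when these two partners react: `C[C:1](C#N)=[N+:6]=[N-:8].C/[CH:3]=[N:7]/c1ccc(Cl)cc1>>C[C@:1]1(C#N)[N:6]=[N:8][N:7](c2ccc(Cl)cc2)[C@H:3]1C`?

A good way in is to name the bonds. C1-C3 and N8-N7 are the two bonds that form, and neither of them exists in the starting molecules. C1-N6 drops to a single bond. C3-N7 drops to a single bond.

Now let us read the two partners patiently, atom by atom. In the diazo compound, C1 carries a methyl group and a cyano group and is doubly bonded to N6. N6 bears a formal positive charge and is doubly bonded to N8, the terminal nitrogen, which bears a formal negative charge. In the imine, C3 carries a methyl group and a hydrogen and is doubly bonded to N7, and N7 carries the chlorophenyl ring. The product holds a five-membered ring. Its atoms run C1, N6, N8, N7, C3, and the formal charges of the left side are gone from the drawing.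

The step drawn here, read from left to right, is a 1,3-dipolar cycloaddition of a diazo compound to an imine.

We will walk this step from the reactant end to the product end, and two conventions come along for the walk. The setting, unless another is named: electronic energy, B3LYP-D3(BJ)/def2-SVP, the gas phase, with a barrier measured from the complex of the two partners. Also, bond orders are Wiberg bond orders in the IAO basis.

Take the two pairs of atoms that have to bond, C1 with C3 and N8 with N7. In the calculation, at 3% of the stretch of the path in which the bonds change, the electronic energy at B3LYP-D3(BJ)/def2-SVP in the gas phase is 14.8 kcal/mol above the complex of the two partners, with C1-C3 at 2.53 Å (bond order 0.08), N8-N7 at 2.52 Å (0.05).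

Where along the path does the transition state lie? The transition state comes at 37% of the stretch of the path in which the bonds change.

And how far have the two forming bonds changed there? At the transition state the two forming bonds stand, on average, at 39% of their change in bond order; under 40% counts as early and over 60% as late, so it is early; the per cent of the stretch measures something else, the place on the way.

How high is that saddle point? The calculation gives a barrier of 27.3 kcal/mol above the complex of the two partners, in electronic energy at B3LYP-D3(BJ)/def2-SVP in the gas phase. Beside it stands a barrier of 27.6 kcal/mol above the complex of the two partners, in electronic energy at ωB97M-V/def2-TZVP//B3LYP-D3(BJ)/def2-SVP in the gas phase.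

Do C1-C3 and N8-N7 change together, or one after the other? Along the path C1-C3 changes before N8-N7.

Where along the stretch does each of the two new bonds reach its midpoint? C1-C3 is half changed at 37% of the stretch of the path in which the bonds change, and N8-N7 is half changed at 58% of that stretch.

Now look again at C1-C3 and N8-N7. In the calculation, at 98% of the stretch of the path in which the bonds change, the electronic energy at B3LYP-D3(BJ)/def2-SVP in the gas phase is 0.3 kcal/mol below the complex of the two partners, with C1-C3 at 1.54 Å (bond order 0.95), N8-N7 at 1.42 Å (1.04).

The point at 98% of that stretch is not the path's end: its energy stands 11.8 kcal/mol above the minimum at the product end of the path. The step has a reaction energy of -12.1 kcal/mol between the minima at the two ends of the path, in electronic energy at B3LYP-D3(BJ)/def2-SVP in the gas phase.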